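`C[C:1](=[O:8])[N:5](C)[Si:6](C)(C)c1cccnc1>>C/[C:1]([O:8][Si:6](C)(C)c1cccnc1)=[N:5]\C`

`C[C:1](=[O:8])[N:5](C)[Si:6](C)(C)c1ccoc1>>C/[C:1]([O:8][Si:6](C)(C)c1ccoc1)=[N:5]\C`

Read from left to right, both reactions drawn here are of one class: each is a 1,3-shift of a silyl group from nitrogen to oxygen.

The single change between the two structures is the group on Si6: the 3-pyridyl group in the 3-pyridyl member, the 3-furyl group in the 3-furyl member. The first is a six-membered ring with one ring nitrogen, the second a five-membered ring with one ring oxygen. Each reactant is an amide of acetic acid: C1 carries a methyl group, a double bond to O8 and a single bond to N5. N5 carries a methyl group and Si6, and Si6 carries two methyl groups beside the ring. In both reactions the Si6-O8 bond forms and the Si6-N5 bond breaks. N5-C1 rises to a double bond, and C1-O8 drops to a single bond. The changed group sits directly on Si6, the atom that gains one bond and loses another; its own bond to Si6 is drawn on both sides of each reaction, and none of its ring atoms is a labelled atom. Each product is a silyl imidate, in which O8 links C1 to Si6 and N5 carries its methyl group and the double bond to C1.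

The barriers are told at B3LYP-D3(BJ)/def2-SVP, in the gas phase, all of them; no lower barrier is named where the two lie within 1.0 kcal/mol; the zero of both barriers is the reactant at its lowest located minimum; both kinds of energy are asked on one set of geometries, optimised at B3LYP-D3(BJ)/def2-SVP, with the harmonic frequencies from there; zero-point-corrected means that the zero-point energy of the harmonic vibrations is added to the electronic energy. In electronic energy the barrier is 16.9 kcal/mol for the 3-pyridyl member and 18.3 kcal/mol for the 3-furyl member; the gap is 1.4 kcal/mol, and the lower barrier is the 3-pyridyl member's. In the zero-point-corrected energy, the 3-pyridyl member has a barrier of 15.9 kcal/mol and the 3-furyl member one of 17.3 kcal/mol; the 3-pyridyl member's is the lower by 1.4 kcal/mol. With the change of the kind of energy the 3-pyridyl member's barrier moves by -1.0 kcal/mol and the 3-furyl member's by -1.0 kcal/mol; the gap, the 3-furyl member's barrier less the 3-pyridyl member's, stays at +1.4 kcal/mol: no move, to the tenth. Taking the counted pairs of the class together, 244 pairs of 171 reactions, the sizes of the moves have these medians: 0.5 kcal/mol for a barrier, 0.2 kcal/mol for a gap; for eight of ten gaps the move is 0.3 kcal/mol or less; 162 of the pairs have a gap that is called in electronic energy: in the zero-point-corrected energy the order is kept in 151 of these, turned round in none and too close to call in 11; the count holds this pair too. With a further pair of the class in view, the gap in the zero-point-corrected energy is usually found within 0.3 kcal/mol of the gap in electronic energy; against a gap's 0.2 kcal/mol, a barrier's own median move is 0.5 kcal/mol: twice as much or more; what is counted is how the change of the kind of energy carries through a pair, not the error of the harmonic treatment. This pair's own move of the gap, 0.0 kcal/mol, lies within the 0.3 kcal/mol of eight in ten; the pair's order holds: the 3-pyridyl member has the lower barrier in electronic energy and in the zero-point-corrected energy.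

How often such an estimate holds was counted on some computed cases of the class; for further cases it may hold less often.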